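The reaction as drawn is `C#C[C@H:4]([CH:5]=[CH2:1])[CH2:9][CH:3]=[CH2:6]>>C#C/[CH:4]=[CH:5]/[CH2:1][CH2:6][CH:3]=[CH2:9]`.

What sits on the reacting atoms? C4 is the stereocentre of the reactant. It carries one hydrogen, an ethynyl group, a vinyl group made of C5 and C1, and the methylene carbon C9. C9 is bonded to C3, and C3 is doubly bonded to the terminal methylene carbon C6, so C4 bears an allyl group as well. The ethynyl group lies outside the labels and stands on C4 on both sides of the arrow.

How are the reacting atoms linked? Walking along the chain gives C1, C5, C4, C9, C3, C6. The double bonds C1-C5 and C3-C6 stand at its two ends, and the single bonds C5-C4, C4-C9 and C9-C3 lie between them. Neither drawn structure holds a ring.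

Which bonds must change? The product joins the two terminal carbons C1 and C6, so C1-C6 forms. The chain is cut between C4 and C9, so C4-C9 breaks. That makes one bond formed and one broken. The other four change order: C5-C4 rises to a double bond, C9-C3 rises to a double bond, C1-C5 drops to a single bond and C3-C6 drops to a single bond.

What does the product look like? C4 has lost its stereocentre and is now a doubly bonded carbon that carries the ethynyl group, so a triple bond and a double bond stand side by side. The double bond at C4 and C5 is drawn trans. C1 and C6 are now two linked methylene carbons, and C9 is the terminal carbon of a vinyl group on C6.

What shape does the passage take? At the saddle point of this step the reacting atoms form a ring of six atoms, a chair.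

How high is the barrier to this step?

Energies are electronic, at B3LYP-D3(BJ)/def2-SVP; the barrier is counted from the minimum at the reactant end of the path; each number in a solvent rests on single points at the gas-phase geometries and is set against the gas phase; 0.5 kcal/mol or less counts as about the same. The calculation finds a barrier of 27.4 kcal/mol in the gas phase.

With the conductor-like model, acetonitrile raises the barrier by 0.4 kcal/mol; toluene raises it by 0.3 kcal/mol: both count as about the same as in the gas phase. With SMD, acetonitrile raises the barrier by 0.1 kcal/mol; toluene lowers it by 0.2 kcal/mol: both count as about the same as in the gas phase. Which of the two continuum models is used, the conductor-like one or SMD, moves the barrier by no more than 0.5 kcal/mol for either solvent.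

By charge is meant the IAO charge. The labelled atoms as drawn are the chain carbons C1, C5, C4, C9, C3 and C6, and at them C1-C6 forms, C4-C9 breaks, C5-C4 rises to a double bond, C9-C3 rises to a double bond, C1-C5 drops to a single bond and C3-C6 drops to a single bond. Signs aside, the labelled atoms bear about as much charge at the transition state as at the reactant end of the path. In every 100 steps computed alike whose labelled atoms bear about as much charge, signs aside, at the transition state, acetonitrile in the conductor-like model lowers the barrier in 48, raises it in 17 and leaves it about the same in 35: this step belongs to the 35 with about the same barrier; in SMD acetonitrile leaves this step's barrier about the same. This step's gas-phase barrier is better taken from ωB97M-V/def2-TZVP, which on the same geometries gives 35.1 kcal/mol.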